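Problem. I am given `N[C:2](N)=[CH2:5].C=[CH:8][N:3](C)C>>C=[CH:8][C:2](N)(N)[CH2:5][N:3](C)C`. How high is the barrier, and what are the C8-C2, N3-C5 and N3-C8 distances at the transition state? The saddle point and the energies are the RGD1 data set's: electronic energies at B3LYP-D3/TZVP in the gas phase, each side as the set optimised it, each molecule on its own. The set assigned the saddle point to this reaction with a trained classifier and reports no path followed from it at a DFT level. Bond orders (Wiberg, IAO basis) and IAO charges are ours, at B3LYP-D3(BJ)/def2-SVP on the set's geometries.

I read the structures. In `N[C:2](N)=[CH2:5]`, C2 carries two amino groups and is doubly bonded to the methylene carbon C5. In `C=[CH:8][N:3](C)C`, the vinyl carbon C8 is bonded to the dimethylamino nitrogen N3. In the product `C=[CH:8][C:2](N)(N)[CH2:5][N:3](C)C`, the vinyl group stands on C2 and the dimethylamino group stands on C5.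

I list the changes. C8-C2 forms. N3-C5 forms. N3-C8 breaks. C2-C5 drops to a single bond. The four reacting atoms C2, C5, N3 and C8 make a ring of four at the transition state.

What are the three distances in that ring? The optimised structure has C8-C2 at 1.89 Å and N3-C5 at 1.93 Å and N3-C8 at 1.52 Å at the transition state.

How far has each bond come? On the two forming bonds: C8-C2 stands at 53% of its change in bond order, and N3-C5 stands at 49% of its change in bond order. For the breaking bond, N3-C8 stands at 24% of its change in bond order. How evenly do the changes run? I note a synchronicity of 0.79 at the transition state. Where does the saddle point lie between the two sides? Here the transition state is central.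

How high is the climb? The calculation gives a barrier of 69.4 kcal/mol above the separate reactants. What does the reaction return? The balance comes out as a reaction energy of -5.1 kcal/mol. For the back reaction I write down a 74.5 kcal/mol reverse barrier above the product.

Answer: a barrier of 69.4 kcal/mol above the separate reactants at B3LYP-D3/TZVP; C8-C2 at 1.89 Å and N3-C5 at 1.93 Å and N3-C8 at 1.52 Å at the transition state.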